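Which groups sit on the reacting atoms of this step, `[CH:6]#[N+:1][NH-:4].CC(=O)N(C)[C:7](C)=[CH2:8]>>CC(=O)N(C)[C@:7]1(C)[CH:6]=[N:1][NH:4][CH2:8]1`?

As drawn, from left to right, this step is a 1,3-dipolar cycloaddition of a nitrile imine to an alkene.

In the nitrile imine `[CH:6]#[N+:1][NH-:4]`, the three reacting atoms stand in a chain. C6 bears one hydrogen and a triple bond to N1. N1 carries the formal positive charge and is bonded to N4, which bears one hydrogen and the formal negative charge. This molecule has no other group.

What does the alkene bring? In `CC(=O)N(C)[C:7](C)=[CH2:8]`, C7 and C8 share the double bond. C8 is a bare methylene end with two hydrogens. C7 bears a methyl group and an amide nitrogen. That nitrogen carries a methyl group of its own and an acetyl group, and the carbonyl carbon lies two bonds from C7.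

Which end of the chain meets which end of the alkene? As drawn, the carbon end of the nitrile imine meets the substituted alkene carbon, and the nitrogen end meets the methylene end. Two bonds form: C6-C7 and N4-C8.

What becomes of the multiple bonds? C7-C8 drops to a single bond. C6-N1, a triple bond as drawn in the nitrile imine, drops to a double bond.

What is new in the product? The structure `CC(=O)N(C)[C@:7]1(C)[CH:6]=[N:1][NH:4][CH2:8]1` holds a new five-membered ring of C7, C6, N1, N4 and C8, and it has no formal charges. C7 is now a stereocentre bearing the methyl group, the amide nitrogen, C6 and C8.

Barriers from the separated molecules, in electronic energy, in the gas phase, on geometries optimised at B3LYP-D3(BJ)/def2-SVP.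

From B3LYP-D3(BJ)/def2-SVP to B3LYP-D3(BJ)/def2-TZVP this step's barrier goes from 9.5 kcal/mol to 12.3 kcal/mol: by +2.8 kcal/mol.

In its class, 173 steps computed alike, the same change comes to +2.6 kcal/mol in the median and to between +2.1 kcal/mol and +3.9 kcal/mol in eight of ten: this step lies inside that span.

A next step of this class computed alike: its barrier at B3LYP-D3(BJ)/def2-SVP plus the class's median, give or take 1.3 kcal/mol, is what to expect at B3LYP-D3(BJ)/def2-TZVP: it held in eight of ten or more of these steps.

This step's own sum, 12.1 kcal/mol, misses its barrier at B3LYP-D3(BJ)/def2-TZVP by 0.2 kcal/mol: within the allowance; without the median added the miss is 2.8 kcal/mol; this step is one of the 173 steps counted.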